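Good morning, and let's stand at the reactant end of the path, with both molecules intact. Here is the whole step as drawn: `CCCC[S:1]C.C=C[CH2:7][Br:5]>>C=C[CH2:7][S@+:1](C)CCCC.[Br-:5]`. The step drawn here, read from left to right, is a bimolecular alkylation of a sulfide by an alkyl halide to a sulfonium salt.

On the left you have two molecules. One is `CCCC[S:1]C`: read it atom by atom, and you see that S1 carries a butyl chain and a methyl group and is neutral. The other is `C=C[CH2:7][Br:5]`, a three-carbon chain with a terminal carbon-carbon double bond at one end and Br5 on the methylene carbon C7 at the other. On the right you have `C=C[CH2:7][S@+:1](C)CCCC` and `[Br-:5]`.

Compare the two sides and you can name the bonds that change. S1-C7 forms. C7-Br5 breaks. Everything else in the drawing stays as it is: the butyl chain, the methyl group and the double bond appear on both sides. S1 now carries three carbon groups and a positive formal charge, and Br5 stands alone as an anion with a negative formal charge. C7 is the carbon where both changing bonds meet. Several things remain open, and you will take them in turn as we walk the path from left to right.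

Now the ground rules for the numbers. What follows is electronic energy at B3LYP-D3(BJ)/ma-def2-SVP (with p functions on hydrogen) in a conductor-like polarizable continuum model of acetonitrile wherever nothing else is named, with each barrier counted from the complex of the two partners; the geometries were optimised in that medium too. Bond orders are Wiberg bond orders in the IAO basis and charges are IAO charges.

Put your eye on S1, C7 and Br5. Where do they stand near the start of the stretch in which the bonds change? 2% into the stretch of the path in which the bonds change, the electronic energy at B3LYP-D3(BJ)/ma-def2-SVP (with p functions on hydrogen) in a conductor-like polarizable continuum model of acetonitrile stands at 2.3 kcal/mol above the complex of the two partners; S1-C7 is 3.12 Å long (bond order 0.04), C7-Br5 is 2.11 Å long (0.84).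

Now walk on along the path. Where does the transition state lie? The transition state lies at 44% of the stretch of the path in which the bonds change. How high is it? The calculation puts it at a barrier of 8.6 kcal/mol in electronic energy above the complex of the two partners at B3LYP-D3(BJ)/ma-def2-SVP (with p functions on hydrogen) in a conductor-like polarizable continuum model of acetonitrile. Beside that stands a barrier of 16.6 kcal/mol in electronic energy above the complex of the two partners at ωB97M-V/def2-TZVP//B3LYP-D3(BJ)/ma-def2-SVP (with p functions on hydrogen) in a conductor-like polarizable continuum model of acetonitrile.

Come back to C7 and its two bonds. Do S1-C7 and C7-Br5 change together or one after the other? Along the path S1-C7 lags behind C7-Br5. Along the path the bonds change in one stage. At what point of the stretch is each bond half changed? C7-Br5 is half changed at 38% of the stretch of the path in which the bonds change, and S1-C7 is half changed at 62% of that stretch.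

Look once more at S1-C7 and C7-Br5. 50% into the stretch of the path in which the bonds change, the electronic energy at B3LYP-D3(BJ)/ma-def2-SVP (with p functions on hydrogen) in a conductor-like polarizable continuum model of acetonitrile stands at 8.4 kcal/mol above the complex of the two partners; S1-C7 is 2.59 Å long (bond order 0.33), C7-Br5 is 2.65 Å long (0.33).

Note that at 50% of that stretch the path is not yet at its end: the energy there lies 20.7 kcal/mol above the minimum at the product end of the path. The step comes with a reaction energy of -12.3 kcal/mol in electronic energy between the minima at the two ends of the path at B3LYP-D3(BJ)/ma-def2-SVP (with p functions on hydrogen) in a conductor-like polarizable continuum model of acetonitrile.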